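Let us begin with what stands on the board: `CC(=O)[N-:4]/[N+:7](C)=[N:1]/C.C[C:3](CC#N)=[CH2:6]>>CC(=O)[N:4]1[N:7](C)[N:1](C)[CH2:6][C@:3]1(C)CC#N`. In the left-hand molecule, N4 carries an acetyl group and the formal negative charge, N7 carries a methyl group and the formal positive charge, and N1 carries a second methyl group. A double bond joins N1 and N7. On the alkene, C6 is a plain methylene end, while C3 carries a methyl group and a methylene arm ending in the cyano group. As drawn, from left to right, this step is a 1,3-dipolar cycloaddition of an azimine to an alkene. Two bonds form, N1-C6 and N4-C3, and the product has a five-membered ring of N4, N7, N1, C6 and C3. N1-N7 drops to a single bond, and so does C6-C3.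

The saddle point before us is the exo one, its reference group the methyl on C3, and its reacting atoms form a ring of five atoms. This saddle point and the minima on both sides were optimised at B3LYP-D3(BJ)/def2-SVP, and every other level here is a single point on those geometries. How high is the barrier, how much energy does the step give off, and how far do these numbers differ from level to level?

The level is B3LYP-D3(BJ)/def2-SVP in the gas phase and the energies are given in electronic energy, unless something else is named; a barrier is counted from the separated molecules. For the step on the board, the calculation gives a 4.2 kcal/mol barrier in electronic energy above the separated molecules at B3LYP-D3(BJ)/def2-SVP in the gas phase. Beside it stands a reaction energy in electronic energy between the separate, relaxed molecules of the two sides at B3LYP-D3(BJ)/def2-SVP in the gas phase that comes to -45.3 kcal/mol.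

Now the single points, one level after another. We start with an 8.2 kcal/mol barrier in electronic energy above the separated molecules at M06-2X/6-31G(d)//B3LYP-D3(BJ)/def2-SVP in the gas phase. Its partner is a reaction energy in electronic energy between the separate, relaxed molecules of the two sides at M06-2X/6-31G(d)//B3LYP-D3(BJ)/def2-SVP in the gas phase that comes to -52.4 kcal/mol. We write the shift next to them: going from B3LYP-D3(BJ)/def2-SVP to M06-2X/6-31G(d)//B3LYP-D3(BJ)/def2-SVP, in electronic energy in the gas phase, raises the barrier, counted from the separated molecules, by 4.0 kcal/mol.

The next line on the board holds a 9.6 kcal/mol barrier in electronic energy above the separated molecules at PBE0-D3(BJ)/def2-TZVP//B3LYP-D3(BJ)/def2-SVP in the gas phase. Under it we put a reaction energy in electronic energy between the separate, relaxed molecules of the two sides at PBE0-D3(BJ)/def2-TZVP//B3LYP-D3(BJ)/def2-SVP in the gas phase that comes to -44.1 kcal/mol. Again the shift: going from B3LYP-D3(BJ)/def2-SVP to PBE0-D3(BJ)/def2-TZVP//B3LYP-D3(BJ)/def2-SVP, in electronic energy in the gas phase, raises the barrier, counted from the separated molecules, by 5.4 kcal/mol.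

Then we have a 12.6 kcal/mol barrier in electronic energy above the separated molecules at ωB97M-V/def2-TZVP//B3LYP-D3(BJ)/def2-SVP in the gas phase. With it goes a reaction energy in electronic energy between the separate, relaxed molecules of the two sides at ωB97M-V/def2-TZVP//B3LYP-D3(BJ)/def2-SVP in the gas phase that comes to -46.6 kcal/mol. For this pair of numbers, going from B3LYP-D3(BJ)/def2-SVP to ωB97M-V/def2-TZVP//B3LYP-D3(BJ)/def2-SVP, in electronic energy in the gas phase, raises the barrier, counted from the separated molecules, by 8.4 kcal/mol.

Two levels remain, and they share one functional and differ in basis set. The first of the two brings an 11.1 kcal/mol barrier in electronic energy above the separated molecules at ωB97X-D/6-311+G(d,p)//B3LYP-D3(BJ)/def2-SVP in the gas phase. Alongside we note a reaction energy in electronic energy between the separate, relaxed molecules of the two sides at ωB97X-D/6-311+G(d,p)//B3LYP-D3(BJ)/def2-SVP in the gas phase that comes to -47.2 kcal/mol. The shift comes straight after: going from B3LYP-D3(BJ)/def2-SVP to ωB97X-D/6-311+G(d,p)//B3LYP-D3(BJ)/def2-SVP, in electronic energy in the gas phase, raises the barrier, counted from the separated molecules, by 6.8 kcal/mol.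

The second of the two brings a 13.7 kcal/mol barrier in electronic energy above the separated molecules at ωB97X-D/def2-TZVP//B3LYP-D3(BJ)/def2-SVP in the gas phase. Alongside it we note a reaction energy in electronic energy between the separate, relaxed molecules of the two sides at ωB97X-D/def2-TZVP//B3LYP-D3(BJ)/def2-SVP in the gas phase that comes to -44.2 kcal/mol. The board closes with the last shift: going from B3LYP-D3(BJ)/def2-SVP to ωB97X-D/def2-TZVP//B3LYP-D3(BJ)/def2-SVP, in electronic energy in the gas phase, raises the barrier, counted from the separated molecules, by 9.5 kcal/mol.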